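In `C[C:1](=[CH2:6])[C-:3](F)[N+:4](C)=[CH2:7]>>C[C:1]1=[C:3](F)[N:4](C)[CH2:7][CH2:6]1` the atoms that meet are two methylene ends, C6 and C7. C6 is doubly bonded to C1, which also carries a methyl group. C7 is doubly bonded to N4, which carries a second methyl group and the formal positive charge. Between C1 and N4 stands C3, with a fluorine atom and the formal negative charge.

Read from left to right, the drawing has C7-C6 form, and this closes a five-membered ring of C1, C3, N4, C7 and C6. C3-C1 rises to a double bond, while N4-C7 and C1-C6 each drop to a single bond. The product as drawn carries no formal charge, and C3 keeps its fluorine atom. As drawn, from left to right, this step is a 1,5-electrocyclisation of a C-vinyl azomethine ylide.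

The saddle point and the minima on both sides were optimised at B3LYP-D3(BJ)/def2-SVP, and every other level here is a single point on those structures. How high is the barrier to this ring closure, what does the whole step come to, and how far do these numbers differ from level to level? The setting, unless another is named: electronic energy, B3LYP-D3(BJ)/def2-SVP, the gas phase, with a barrier measured from the reactant at its lowest located minimum.

In the calculation, the ring closure faces a barrier of 6.9 kcal/mol at B3LYP-D3(BJ)/def2-SVP in the gas phase, in electronic energy, above the reactant at its lowest located minimum. For the whole step, the computed result is a -44.9 kcal/mol reaction energy at B3LYP-D3(BJ)/def2-SVP in the gas phase, in electronic energy, between the reactant and the product, each at its lowest located minimum.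

Two levels with one basis set come next, and the first of the pair gives a barrier of 7.0 kcal/mol at M06-2X/6-311+G(d,p)//B3LYP-D3(BJ)/def2-SVP in the gas phase, in electronic energy, above the reactant at its lowest located minimum. The whole step stands at a -49.2 kcal/mol reaction energy at M06-2X/6-311+G(d,p)//B3LYP-D3(BJ)/def2-SVP in the gas phase, in electronic energy, between the reactant and the product, each at its lowest located minimum. Set against B3LYP-D3(BJ)/def2-SVP, M06-2X/6-311+G(d,p)//B3LYP-D3(BJ)/def2-SVP moves the barrier, counted from the reactant at its lowest located minimum, by 0.1 kcal/mol: the two values count as about the same; both barriers are in electronic energy in the gas phase.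

The second of the pair yields a barrier of 6.5 kcal/mol at ωB97X-D/6-311+G(d,p)//B3LYP-D3(BJ)/def2-SVP in the gas phase, in electronic energy, above the reactant at its lowest located minimum. For the step from `C=C(C)[C-](F)[N+](=C)C` to `CC1=C(F)N(C)CC1`, this single point has a -51.6 kcal/mol reaction energy at ωB97X-D/6-311+G(d,p)//B3LYP-D3(BJ)/def2-SVP in the gas phase, in electronic energy, between the reactant and the product, each at its lowest located minimum. Set against B3LYP-D3(BJ)/def2-SVP, ωB97X-D/6-311+G(d,p)//B3LYP-D3(BJ)/def2-SVP moves the barrier, counted from the reactant at its lowest located minimum, by 0.4 kcal/mol: the two values count as about the same; both barriers are in electronic energy in the gas phase.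

The remaining level brings a basis set of its own, and there the ring closure meets a barrier of 6.1 kcal/mol at PBE0-D3(BJ)/def2-TZVP//B3LYP-D3(BJ)/def2-SVP in the gas phase, in electronic energy, above the reactant at its lowest located minimum. The whole step comes out with a -49.7 kcal/mol reaction energy at PBE0-D3(BJ)/def2-TZVP//B3LYP-D3(BJ)/def2-SVP in the gas phase, in electronic energy, between the reactant and the product, each at its lowest located minimum. Set against B3LYP-D3(BJ)/def2-SVP, PBE0-D3(BJ)/def2-TZVP//B3LYP-D3(BJ)/def2-SVP moves the barrier, counted from the reactant at its lowest located minimum, by 0.8 kcal/mol: the two values count as about the same; both barriers are in electronic energy in the gas phase.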